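How much of this step could somebody work out from the drawn structures alone, before any calculation?

Let us begin with what the forecaster could see, and what it could not. It had the structures in front of it, the bonds that change, the level, the medium and the question asked. It had no number from the calculation, neither an energy nor a length. The step is this: `[CH:5]#[N+:2][CH2-:7].COc1ccc(C[C:3]#[CH:8])cc1>>COc1ccc(C[C:3]2=[CH:8][CH:5]=[N:2][CH2:7]2)cc1`. The step drawn here, read from left to right, is a 1,3-dipolar cycloaddition of a nitrile ylide to an alkyne. Partner A is `[CH:5]#[N+:2][CH2-:7]`, which bears N2, C5 and C7, and partner B is `[CH:8]#[C:3]Cc1ccc(OC)cc1`, which bears C3 and C8.

Take partner A. Its nitrogen N2 stands between two carbons and bears a formal positive charge, and C7 bears a formal negative charge. C5 carries one hydrogen and is triply bonded to N2, while C7 is a methylene end singly bonded to N2. Partner B has its triple bond between C3 and C8. C8 carries a hydrogen at the end of the chain, and C3 carries a methylene group that leads to a benzene ring with a methoxy group at the opposite position. Two bonds form, C5-C8 and C7-C3, and they join the ends of the three-atom chain to the ends of the triple bond. The product has a five-membered ring. In that ring C3 and C8 are joined by a double bond, C5 and N2 by another, and C7 is a saturated carbon.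

The forecaster judged this dipole to be among the most reactive of its kind. It reasoned that the dipole would have a small gap to the empty orbital of an unactivated alkyne. A low barrier should follow, and the unactivated alkyne should keep it from vanishing. The forecaster thought the two new bonds would form unequally. It reasoned that the slender end of the dipole would reach the bare terminal carbon C8 easily, so C5-C8 should be the shorter of the pair. It expected C7-C3 to lag, with the benzylic arm on C3 and a pyramidalising carbon at C7. The forecaster expected an early transition state with both distances long, since the barrier should be small and the closure strongly exothermic.

Now to the calculation, and to the saddle point with its new bonds. The optimised structure has C5-C8 at 2.43 Å at the transition state, on the way to C5-C8 at 1.47 Å at the product end of the path. The blind forecast of 2.22 Å for C5-C8 at the transition state came out 0.21 Å too short. The other new bond comes in as C7-C3 at 2.46 Å, against C7-C3 at 1.51 Å at the product end of the path. The blind forecast of 2.55 Å for C7-C3 at the transition state came out 0.09 Å too long, which counts as a hit.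

Lengths are one measure, and bond orders are another. For those, the bond orders are of Wiberg's kind, in the IAO basis and the charges are IAO charges, at B3LYP-D3(BJ)/def2-SVP. The saddle point carries C5-C8 with a bond order of 0.23 at the transition state and C7-C3 with a bond order of 0.21. Inside the partners there stand C8-C3 with a bond order of 2.63 and N2-C7 with a bond order of 1.47. Counted as progress, C5-C8 stands at 20% of its change in bond order, and C7-C3 stands at 21% of its change in bond order. The pair shows a synchronicity of 0.99 at the transition state. The two new bonds thus form more evenly than the forecaster expected.

Now the look of the transition state. The blind forecast that the transition state would be early holds: the transition state is early. Along the path the bonds change in one stage.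

Charge is the next thing to look at. Partner A has given up 0.09 e of charge at the transition state, and partner B has taken up 0.09 e of charge at the transition state. On the atom C5 the path starts with -0.23 e on C5 at the reactant end of the path and then has -0.12 e on C5 at the transition state.

That leaves the energies. From here on, what follows is electronic energy with zero-point energy at ωB97M-V/def2-TZVP on geometries from B3LYP-D3(BJ)/def2-SVP in the gas phase wherever nothing else is named, with each barrier counted from the separated molecules. The whole ring closure comes with a reaction energy in electronic energy with zero-point energy between the separate, relaxed molecules of the two sides at ωB97M-V/def2-TZVP//B3LYP-D3(BJ)/def2-SVP in the gas phase that comes to -89.7 kcal/mol. The climb to the saddle point can be split into what each partner pays and what the pair recovers: the 10.7 kcal/mol of electronic energy to distort partner A, the 7.3 kcal/mol of electronic energy to distort partner B and the electronic interaction energy of -11.7 kcal/mol between them add up to the barrier of 6.3 kcal/mol in electronic energy above the separated molecules at B3LYP-D3(BJ)/def2-SVP in the gas phase. The electronic distortion energy of partner A at B3LYP-D3(BJ)/def2-SVP in the gas phase, 10.7 kcal/mol, is larger than that of partner B, 7.3 kcal/mol. Two continuum treatments can be set beside that. Going from the gas phase to the SMD (solvation model based on density) continuum model of toluene at B3LYP-D3(BJ)/def2-SVP, in electronic energy, raises the barrier, counted from the separated molecules, by 1.3 kcal/mol. Going from the gas phase to the SMD (solvation model based on density) continuum model of acetonitrile at B3LYP-D3(BJ)/def2-SVP, in electronic energy, raises the barrier, counted from the separated molecules, by 2.4 kcal/mol.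

The barrier itself comes last. With the saddle point and the minima on both sides kept as optimised at B3LYP-D3(BJ)/def2-SVP, the barrier in electronic energy with zero-point energy above the separated molecules in the gas phase comes to 7.6 kcal/mol at B3LYP-D3(BJ)/def2-SVP, 12.3 kcal/mol at B3LYP/6-31G(d), 7.7 kcal/mol at PBE0-D3(BJ)/def2-TZVP, 9.7 kcal/mol at ωB97X-D/def2-SVP and 10.1 kcal/mol at ωB97M-V/def2-TZVP. The blind forecast of 9.0 kcal/mol for the barrier in electronic energy with zero-point energy above the separated molecules at ωB97M-V/def2-TZVP//B3LYP-D3(BJ)/def2-SVP in the gas phase came out 1.1 kcal/mol too low, which counts as a hit.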